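The bonds to be made and broken in this step are named by the atom labels of the reaction as drawn, `C[N-:9][N+:8]#[C:7]C(F)(F)F.c1coc([CH:3]=[O:5])n1>>C[N:9]1[N:8]=[C:7](C(F)(F)F)[O:5][C@@H:3]1c1ncco1`. The step drawn here, read from left to right, is a 1,3-dipolar cycloaddition of a nitrile imine to a carbonyl group. Two bonds form, C7-O5 and N9-C3, each between atoms that belong to different reactants. No connection between atoms is severed as drawn: O5-C3 drops to a single bond, and C7-N8 is a triple bond in the reactant and a double bond in the product. The nitrile imine `C[N-:9][N+:8]#[C:7]C(F)(F)F` brings a chain of three reacting atoms, N9, N8 and C7. N9 carries the methyl group and the formal negative charge. N8 carries the formal positive charge and has no substituent beyond its two neighbours in the chain. C7 carries the trifluoromethyl group. The aldehyde `c1coc([CH:3]=[O:5])n1` brings the other two reacting atoms, C3 and O5. C3 bears one hydrogen and is attached to an oxazole ring, a five-membered ring of three carbons, one oxygen and one nitrogen; the point of attachment is the ring carbon that stands between the ring oxygen and the ring nitrogen. O5 is bonded to C3 alone. The two ends of the chain, N9 and C7, are thereby paired with the two ends of the carbonyl group, C3 and O5. The product `C[N:9]1[N:8]=[C:7](C(F)(F)F)[O:5][C@@H:3]1c1ncco1` is a neutral molecule with a new five-membered ring that holds two nitrogens, one oxygen and two carbons, and the formal charges of the nitrile imine are absent from it. C3 is now a stereocentre, drawn in one configuration, bearing hydrogen, the oxazole ring, O5 and N9. Barriers from the separated molecules, in electronic energy, in the gas phase, on geometries optimised at B3LYP-D3(BJ)/def2-SVP. The barrier of this step: 2.0 kcal/mol at B3LYP-D3(BJ)/def2-SVP; 6.5 kcal/mol at B3LYP-D3(BJ)/def2-TZVP; the move, +4.5 kcal/mol. For that change the class's median is +2.9 kcal/mol over 35 steps computed alike; eight of ten lie between +2.4 kcal/mol and +4.7 kcal/mol; this step lies inside that span. Add the class's median to a barrier at B3LYP-D3(BJ)/def2-SVP: in eight of ten or more of these steps the sum lay within 1.8 kcal/mol of the barrier at B3LYP-D3(BJ)/def2-TZVP; on a next step of the class allow for as much. For this step too the sum came within the allowance: 4.9 kcal/mol, 1.6 kcal/mol from its barrier at B3LYP-D3(BJ)/def2-TZVP; with nothing added the two barriers lie 4.5 kcal/mol apart; this step is one of the 35 steps counted.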